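`C[N:2]([C:1](CC#N)=[O:3])[SiH:4](C)C`

Three groups sit on the nitrogen N2 of the reactant: a methyl group, the carbonyl carbon C1 and the silicon atom Si4. Si4 itself carries two methyl groups and one hydrogen. C1 is doubly bound to the oxygen O3 and also bears a cyanomethyl group, which takes no part in the bond changes. The reaction as drawn is `C[N:2]([C:1](CC#N)=[O:3])[SiH:4](C)C>>C/[N:2]=[C:1](\CC#N)[O:3][SiH:4](C)C`. The step drawn here, read from left to right, is a 1,3-shift of a silyl group from nitrogen to oxygen. Reading the two sides against each other, the Si4-O3 bond forms and the Si4-N2 bond breaks. Within the same unit, N2-C1 rises to a double bond and C1-O3 drops to a single bond. The methyl group on N2, the cyanomethyl group on C1 and the substituents on Si4 appear unchanged on both sides. Two of the changing bonds therefore belong to silicon, and two belong to the carbon that links nitrogen and oxygen.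

From these structures alone, one would expect silicon to pass from nitrogen to oxygen across the amide unit. The forecaster pictured N2, C1, O3 and Si4 closing a ring around that transfer. It reasoned that silicon would tolerate five-coordination well and that the lone pairs of O3 would donate to it readily. The forecaster thought that the nitrogen lone pair would enrich the amide oxygen further. Si4-O3 was thought to build up before Si4-N2 gave way. It expected all of this to happen in one concerted passage through a single transition state, with no intermediate along the way. The forecaster reasoned that the cyanomethyl group would pull density from C1 and that O3 would become a marginally poorer donor as a result. The two methyl groups on silicon were thought to be too small to hinder the tight ring. The forecaster assumed that the step would be roughly thermoneutral or a bit uphill. The transition state should then sit near the middle of the path. The forecaster reasoned that the tight ring and the partial loss of amide delocalization would set the height of the barrier.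

Following the silicon atom along the path calls for two conventions. What follows is electronic energy at B3LYP-D3(BJ)/def2-SVP in the gas phase wherever nothing else is named, with each barrier counted from the minimum at the reactant end of the path. In addition, the bond orders are of Wiberg's kind, in the IAO basis. The two bonds to watch are those from Si4 to its old and its new partner, Si4-N2 and Si4-O3. How far does Si4 stand from each of them at the opening of the stretch in which the bonds change? 1% into the stretch of the path in which the bonds change, the electronic energy at B3LYP-D3(BJ)/def2-SVP in the gas phase stands at 5.7 kcal/mol above the minimum at the reactant end of the path; Si4-O3 is 2.53 Å long (bond order 0.08), Si4-N2 is 1.84 Å long (0.72).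

Where does the transition state lie? The transition state lies at 42% of the stretch of the path in which the bonds change. The blind forecast that the transition state would be central holds: judged by how far the bond changes have come, the transition state is central. What do the two silicon bonds look like at that place? 42% into the stretch of the path in which the bonds change, the electronic energy at B3LYP-D3(BJ)/def2-SVP in the gas phase stands at 17.8 kcal/mol above the minimum at the reactant end of the path; Si4-O3 is 2.00 Å long (bond order 0.40), Si4-N2 is 2.04 Å long (0.44). The climb to that saddle point is a barrier in electronic energy above the minimum at the reactant end of the path at B3LYP-D3(BJ)/def2-SVP in the gas phase that comes to 17.8 kcal/mol. Beside it stands a barrier in electronic energy above the minimum at the reactant end of the path at ωB97M-V/def2-TZVP//B3LYP-D3(BJ)/def2-SVP in the gas phase that comes to 16.0 kcal/mol. For the height of that climb, the blind forecast of 24.0 kcal/mol for the barrier in electronic energy above the minimum at the reactant end of the path at B3LYP-D3(BJ)/def2-SVP in the gas phase lies 6.2 kcal/mol over the calculated value.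

Do the two silicon bonds change together or one after the other? Si4-O3 reaches half of its change at 39% of the stretch of the path in which the bonds change. Si4-N2 reaches half of its change at 47% of that stretch. As to the sequence, the blind forecast that Si4-O3 would change before Si4-N2 along the path has the numbers leaning for it: they put Si4-O3 ahead, though not by enough on every measure for a firm call. The forecast that the path would run in one stage holds: the path has a single stage.

What remains of the old bond, and what stands of the new one, at the close of the stretch? 100% into the stretch of the path in which the bonds change, the electronic energy at B3LYP-D3(BJ)/def2-SVP in the gas phase stands at 7.8 kcal/mol above the minimum at the reactant end of the path; Si4-O3 is 1.76 Å long (bond order 0.67), Si4-N2 is 2.65 Å long (0.08). At 100% of that stretch the path is not yet at its end: the energy there lies 3.2 kcal/mol above the minimum at the product end of the path. The calculation arrives at a reaction energy in electronic energy between the minima at the two ends of the path at B3LYP-D3(BJ)/def2-SVP in the gas phase that comes to 4.6 kcal/mol.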